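`C=C[C:2]#[N+:6][O-:8].O=C1C=C(F)C(=O)[CH:3]=[CH:1]1`

Notes to self on the nitrile oxide plus fluoroquinone addition. Two bonds have to be made: C2-C1 forms and O8-C3 forms. As drawn, none is broken outright. Inside the partners, C2-N6 drops from a triple bond to a double bond, and C1-C3 drops to a single bond.

The structures. The nitrile oxide is `C=C[C:2]#[N+:6][O-:8]`: a vinyl group on C2, then N6 with the formal positive charge, then O8 with the formal negative charge. The quinone is `O=C1C=C(F)C(=O)[CH:3]=[CH:1]1`: a six-membered ring with two carbonyl groups and two ring double bonds. One of these double bonds carries the fluorine. The other is C1-C3, with a hydrogen on each carbon, and that is the one that reacts. C3 is the carbon next to the carbonyl group that has the fluorinated carbon on its other side; C1 is next to the other carbonyl group. The product is `C=C[C:2]1=[N:6][O:8][C@H:3]2C(=O)C(F)=CC(=O)[C@@H:1]12`. Its new ring holds C2, N6, O8, C3 and C1, so it has five members, and it shares the C1-C3 edge with the six-membered ring. The fluorinated double bond and the vinyl group are drawn the same on both sides of the arrow. The reacting atoms at the transition state form a ring of five atoms as well.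

Questions to carry along the path. How high is the barrier? Where on the path does the transition state lie? How far has each of the two new bonds come at a given point? Is there any stop on the way?

Conventions, so I can read this again in a year: what follows is electronic energy at B3LYP-D3(BJ)/def2-SVP in the gas phase wherever nothing else is named, with each barrier counted from the complex of the two partners. Also, the charges are IAO charges and the bond orders are of Wiberg's kind, in the IAO basis.

On the stop along the way, the path runs in one stage.

Start at the reactant end and look at the two gaps, carbon to carbon and oxygen to carbon: at 2% of the stretch of the path in which the bonds change the electronic energy at B3LYP-D3(BJ)/def2-SVP in the gas phase is 6.4 kcal/mol above the complex of the two partners, with C2-C1 at 2.59 Å (bond order 0.05), O8-C3 at 2.58 Å (0.05).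

Next thing to look at is the top of the profile. In the calculation, the transition state comes at 39% of the stretch of the path in which the bonds change. Judged by how far the bond changes have come, the transition state is early. The climb to it comes out as a 13.7 kcal/mol barrier in electronic energy above the complex of the two partners at B3LYP-D3(BJ)/def2-SVP in the gas phase. A single point on the same geometries gives a 16.2 kcal/mol barrier in electronic energy above the complex of the two partners at ωB97M-V/def2-TZVP//B3LYP-D3(BJ)/def2-SVP in the gas phase.

Now each new bond by itself, by its own marker on the path. For the carbon-carbon bond, C2-C1 is half changed at 49% of the stretch of the path in which the bonds change. For the oxygen-carbon bond, O8-C3 is half changed at 61% of that stretch.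

Past both markers, look at the same two distances and their bond orders again, and at where the energy stands against the starting complex: at 75% of the stretch of the path in which the bonds change the electronic energy at B3LYP-D3(BJ)/def2-SVP in the gas phase is 2.7 kcal/mol below the complex of the two partners, with C2-C1 at 1.68 Å (bond order 0.82), O8-C3 at 1.92 Å (0.60).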